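Which groups sit on the reacting atoms of `Clc1ccc([C:4]#[N+:1][S-:5])cc1.[CH:3]#[CH:8]>>Clc1ccc(-[c:4]2[n:1][s:5][cH:8][cH:3]2)cc1`? C4 carries a phenyl ring with a chlorine para to it, and its other neighbour is N1. N1 is joined to S5, with a formal plus charge on N1 and a formal minus charge on S5. C3 and C8, the two carbons of acetylene, carry one hydrogen each and nothing else.

As drawn, from left to right, this step is a 1,3-dipolar cycloaddition of a nitrile sulfide to an alkyne.

In the drawing, C4-C3 and S5-C8 form. The product as drawn holds a five-membered ring.

What should such a pair cost? The forecaster reasoned that the dipole was reactive, with a weak nitrogen-sulfur linkage and a soft sulfur terminus. It thought that terminus would pair well with the pi system of the alkyne. The forecaster judged that the small acetylene would add little cost. It thought the distortion would be mainly the bending of the two linear partners and would stay moderate. And what should the step release? The forecaster reasoned that two strong sigma bonds would be gained for two pi bonds lost. It expected the new ring to add stabilization of its own, conjugated to the aryl ring. It also thought that a high-energy, weakly bound dipole would make the energy release large.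

How high is the climb, then, and from what zero? The level is ωB97M-V/def2-TZVP//B3LYP-D3(BJ)/def2-SVP in the gas phase and the energies are given in electronic energy, unless something else is named; a barrier is counted from the separated molecules. The calculation finds a barrier of 10.1 kcal/mol in electronic energy above the separated molecules at ωB97M-V/def2-TZVP//B3LYP-D3(BJ)/def2-SVP in the gas phase. The blind forecast of 10.0 kcal/mol for the barrier in electronic energy above the separated molecules at ωB97M-V/def2-TZVP//B3LYP-D3(BJ)/def2-SVP in the gas phase came out 0.1 kcal/mol too low, which counts as a hit.

Is the separated pair the one zero worth asking about? The step also has a barrier of 15.1 kcal/mol in electronic energy above the complex of the two partners at ωB97M-V/def2-TZVP//B3LYP-D3(BJ)/def2-SVP in the gas phase. A further question concerns the gap between the two zeros. Here, counted from the complex of the two partners the barrier in electronic energy at B3LYP-D3(BJ)/def2-SVP in the gas phase is 6.3 kcal/mol higher than counted from the separated molecules. The depth of the complex is no sharp number here: in a double-zeta basis close partners borrow each other's basis functions, and that lowers both the complex and the transition state by a few kcal/mol against the separated molecules.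

What does the method contribute, with the structures kept? Keeping the structures of the saddle point and of the minima on both sides as B3LYP-D3(BJ)/def2-SVP gave them, the barrier in electronic energy above the separated molecules in the gas phase is 6.4 kcal/mol at B3LYP-D3(BJ)/def2-SVP, 6.0 kcal/mol at B3LYP-D3(BJ)/6-31G(d), 11.5 kcal/mol at M06-2X/def2-TZVP, 9.7 kcal/mol at ωB97X-D/def2-SVP and 10.1 kcal/mol at ωB97M-V/def2-TZVP. Each shift can be read on its own. Going from B3LYP-D3(BJ)/def2-SVP to M06-2X/def2-TZVP//B3LYP-D3(BJ)/def2-SVP, in electronic energy in the gas phase, raises the barrier, counted from the separated molecules, by 5.2 kcal/mol. Going from B3LYP-D3(BJ)/def2-SVP to ωB97X-D/def2-SVP//B3LYP-D3(BJ)/def2-SVP, in electronic energy in the gas phase, raises the barrier, counted from the separated molecules, by 3.3 kcal/mol. Going from B3LYP-D3(BJ)/def2-SVP to B3LYP-D3(BJ)/6-31G(d)//B3LYP-D3(BJ)/def2-SVP, in electronic energy in the gas phase, moves the barrier, counted from the separated molecules, by 0.4 kcal/mol, which counts as about the same.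

And a surrounding continuum? Going from the gas phase to a conductor-like polarizable continuum model of acetonitrile at B3LYP-D3(BJ)/def2-SVP, in electronic energy, raises the barrier, counted from the separated molecules, by 2.5 kcal/mol, and going from the gas phase to the SMD (solvation model based on density) continuum model of acetonitrile at B3LYP-D3(BJ)/def2-SVP, in electronic energy, raises the barrier, counted from the separated molecules, by 2.3 kcal/mol. The other medium on hand gives a second pair of answers. Going from the gas phase to a conductor-like polarizable continuum model of toluene at B3LYP-D3(BJ)/def2-SVP, in electronic energy, raises the barrier, counted from the separated molecules, by 1.3 kcal/mol, and going from the gas phase to the SMD (solvation model based on density) continuum model of toluene at B3LYP-D3(BJ)/def2-SVP, in electronic energy, raises the barrier, counted from the separated molecules, by 1.6 kcal/mol.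

Where does the step lead? The path has a reaction energy of -76.7 kcal/mol in electronic energy between the minima at the two ends of the path at B3LYP-D3(BJ)/def2-SVP in the gas phase. It also has a reaction energy of -84.1 kcal/mol in electronic energy between the minima at the two ends of the path at ωB97M-V/def2-TZVP//B3LYP-D3(BJ)/def2-SVP in the gas phase. The free molecules show a reaction energy of -89.1 kcal/mol in electronic energy between the separate, relaxed molecules of the two sides at ωB97M-V/def2-TZVP//B3LYP-D3(BJ)/def2-SVP in the gas phase. The blind forecast of -62.0 kcal/mol for the reaction energy in electronic energy between the separate, relaxed molecules of the two sides at ωB97M-V/def2-TZVP//B3LYP-D3(BJ)/def2-SVP in the gas phase came out 27.1 kcal/mol too high.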